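`CO[CH2:5]/[CH:7]=[CH:8]\[CH:3]=[CH2:1]>>CO/[CH:5]=[CH:7]/[CH:8]=[CH:3]\[CH3:1]`

`Cl[CH2:5]/[CH:7]=[CH:8]\[CH:3]=[CH2:1]>>Cl/[CH:5]=[CH:7]/[CH:8]=[CH:3]\[CH3:1]`

One class holds both reactions shown: taken from left to right as drawn, either one is a [1,5]-sigmatropic hydrogen shift.

Same in the methoxy member and the chloro member: one carbon chain, with C1, C3, C8, C7 and C5 in a row. On the left-hand side it is a diene: C1 is a methylene end, double-bonded to C3, C8 is double-bonded to C7, and C5 is a saturated carbon carrying H5, a second hydrogen and the varied group. On the right-hand side C1 is a methyl end holding the former H5, and C5 is an alkene carbon with one hydrogen and the varied group. H5-C1 forms and H5-C5 breaks. C5-C7 and C8-C3 each rise to a double bond; C7-C8 and C3-C1 each drop to a single bond. The one changed group is a methoxy group, bonded through oxygen, in the methoxy member and a chlorine atom in the chloro member. On both sides it sits on C5, an atom whose bonds change, at the opposite end of the chain from C1.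

For both members the reaction energy is taken between the reactant and the product, each at its lowest located minimum, right-hand side less left-hand side; structures are not part of the comparison: reactants and products are the gas-phase ones in both media; only the medium changes; the reaction energies stay electronic and at B3LYP-D3(BJ)/def2-SVP; lower means more negative or less positive, and a lower member is named only where the two differ by more than 1.0 kcal/mol.

Taken in the gas phase, the reaction energy is -9.4 kcal/mol in the methoxy member's case and -3.3 kcal/mol in the chloro member's; the two differ by 6.1 kcal/mol, with the methoxy member the lower.

The methoxy member has a reaction energy of -9.4 kcal/mol in a conductor-like polarizable continuum model of acetonitrile, the chloro member one of -2.1 kcal/mol; the two differ by 7.3 kcal/mol, with the methoxy member the lower.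

The difference, the chloro member's reaction energy less the methoxy member's, is itself a reaction energy: that of a formal exchange, the chloro member's reaction run forwards and the methoxy member's run backwards.

The methoxy member's reaction energy shifts by 0.0 kcal/mol between the gas phase and the conductor-like model of acetonitrile; the chloro member's shifts by +1.2 kcal/mol; with its sign, the difference is +6.1 kcal/mol before and +7.3 kcal/mol after the change, 1.2 kcal/mol apart.

From 105 reactions of this class 146 pairs were formed and counted: a pair's difference changes by a median of 0.3 kcal/mol, against 0.4 kcal/mol for a reaction energy alone, both as sizes; in eight pairs out of ten the change is 0.7 kcal/mol or less; 81 pairs can be ranked in the gas phase, and in the conductor-like model of acetonitrile the ranking is unchanged in 62, reversed in none and lost, as too close, in 19; that count includes this pair.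

For a pair of the class that was not counted, estimate the difference in the conductor-like model of acetonitrile by the one in the gas phase; eight times out of ten the two lie within 0.7 kcal/mol; the lower member stays the lower in 62 of 81 pairs that can be ranked; the 0.3 kcal/mol of a difference compares with 0.4 kcal/mol for a reaction energy on its own: larger, though not double; agreement between the two settings is counted; the accuracy of the continuum model is a separate matter.

This pair: a change of 1.2 kcal/mol in the difference, outside the 0.7 kcal/mol that covers eight pairs in ten; in the gas phase as in the conductor-like model of acetonitrile, the lower reaction energy belongs to the methoxy member.

How often such an estimate holds was counted on some computed cases of the class; for further cases it may hold less often.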